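What sits on the reacting atoms in `COC(OC)/[N:5]=[C:9](\C)[N:7](C)[C:8](C)=O>>COC(OC)[N:5](/[C:9](C)=[N:7]/C)[C:8](C)=O`: N5 carries a dimethoxymethyl group, whose carbon holds two methoxy groups and one hydrogen, and N5 is doubly bonded to C9. C9 carries a methyl group and a single bond to N7. N7 has three single bonds: to C9, to a methyl group and to C8. C8 is the carbonyl carbon of an acetyl group, so it bears the carbonyl oxygen and a methyl group of its own. The step drawn here, read from left to right, is a 1,3-shift of an acyl group between the two nitrogens of an amidine.

The reactant is an open chain with no ring anywhere, and C9 is the carbon that holds both nitrogens. N5 has two neighbours as drawn, and N7 has three. The acetyl group is the unit that travels: C8 keeps its oxygen and its methyl group throughout. Four bonds change. The C8-N5 bond forms and the C8-N7 bond breaks. N7-C9 rises to a double bond, and C9-N5 drops to a single bond. No carbon-oxygen bond changes, the two methoxy groups stay on their carbon, and C9 keeps its methyl group and stays bonded to both nitrogens. Reactant and product share one formula, so nothing enters or leaves. In the product `C/[N:7]=[C:9](\C)[N:5]([C:8](C)=O)C(OC)OC`, N5 bears three single bonds, to the dimethoxymethyl carbon, to C8 and to C9, and N7 bears its methyl group and a double bond to C9.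

On geometries from B3LYP-D3(BJ)/def2-SVP throughout: electronic energies in the gas phase, with barriers from the reactant at its lowest located minimum. From B3LYP-D3(BJ)/def2-SVP to B3LYP-D3(BJ)/def2-TZVP this step's barrier goes from 27.6 kcal/mol to 28.5 kcal/mol: by +0.9 kcal/mol. That move has a median of +0.2 kcal/mol in its class (49 steps computed alike) and runs from -0.4 kcal/mol to +1.0 kcal/mol in eight of ten: this step lies inside that span. The class's median move, +0.2 kcal/mol, is small: what counts on a next step of this class computed alike is the allowance: the barrier at B3LYP-D3(BJ)/def2-SVP with the median added came within 0.8 kcal/mol of the barrier at B3LYP-D3(BJ)/def2-TZVP in eight of ten or more of these steps. This step's own sum, 27.8 kcal/mol, misses its barrier at B3LYP-D3(BJ)/def2-TZVP by 0.7 kcal/mol: within the allowance; with nothing added the two barriers lie 0.9 kcal/mol apart; this step is one of the 49 steps counted.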